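In `C/[N:2]=[CH:3]/[CH-:7][N+:8]#[C:6]c1cccc([N+](=O)[O-])c1>>C[n:2]1[cH:3][cH:7][n:8][c:6]1-c1cccc([N+](=O)[O-])c1`, C6-N2 has to be made, but does any bond have to be broken as well?

As drawn, from left to right, this step is a ring closure of a C-imidoyl nitrile ylide to an imidazole.

One bond is new on the product side, C6-N2, and none is gone. Take the ylide first. It is an open chain, and we can read it from the methyl group. N2 bears that methyl group and is double-bonded to C3. C3 carries one hydrogen and is joined by a single bond to C7. C7 carries one hydrogen and the formal negative charge, and it is joined to N8. N8 carries the formal positive charge and is triple-bonded to C6. C6 bears the aryl ring, a phenyl ring with a nitro group meta to C6.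

The two ends of the chain that have to meet are N2 and C6, each with two neighbours in the ylide. With C6-N2 in place, N2 has three neighbours: the methyl group, C3 and C6. C6 also has three: N2, N8 and the aryl ring.

The product is an imidazole, a five-membered ring with two nitrogen atoms. As drawn, C7 and N8 carry no formal charge in it. In the Kekulé form of the ring, C3-N2 drops to a single bond and C7-C3 rises to a double bond. C6-N8, triple in the ylide, is a double bond there.

Reaction energies are differences between the reactant and the product, each at its lowest located minimum; the comparison is of electronic energies in the gas phase; one set of geometries, optimised at B3LYP-D3(BJ)/def2-SVP, serves both levels. For this step the calculation gives a reaction energy of -60.0 kcal/mol at B3LYP-D3(BJ)/def2-SVP and of -57.2 kcal/mol at B3LYP-D3(BJ)/def2-TZVP; the shift is +2.8 kcal/mol. Among the 77 steps counted for this class, the same change of level shifts the reaction energy by +2.9 kcal/mol in the median, by +2.5 kcal/mol to +3.7 kcal/mol in eight of ten; this step is among those counted and lies inside that span. With a further step of this class in hand, the reaction energy at B3LYP-D3(BJ)/def2-TZVP is estimated as the one at B3LYP-D3(BJ)/def2-SVP plus 2.9 kcal/mol, give or take 0.8 kcal/mol, as far as that span reaches from the median; such a margin covers the move from one level to the other and says nothing of the error left at the second. This step by the rule: -60.0 kcal/mol plus 2.9 kcal/mol comes to -57.1 kcal/mol, where B3LYP-D3(BJ)/def2-TZVP gives -57.2 kcal/mol; the difference, 0.1 kcal/mol, is inside the margin; if the 2.9 kcal/mol is left out, the gap comes to 2.8 kcal/mol. For steps of this kind the more reliable ωB97M-V/def2-TZVP puts the reaction energy about 10 kcal/mol lower than B3LYP-D3(BJ)/def2-TZVP does, which would make it about -67 kcal/mol for this step.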